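`C[C:6](CC1=C(Br)C(=O)c2ccccc2C1=O)=[O:5].[RuH:1]<-1<-2<-3<-4<-5<-6([N](CC[NH2:3]6)S(=O)(C)=O)<-[c]6(C)[cH]1[cH]5[c]2(C(C)C)[cH]4[cH]36`

The organic partner is a methyl ketone, with O5 on its carbonyl carbon C6, bound through a methylene to a bromonaphthoquinone ring, and the carbon next to that attachment carries the bromine. It meets a ruthenium hydride: `C[C:6](CC1=C(Br)C(=O)c2ccccc2C1=O)=[O:5].[RuH:1]<-1<-2<-3<-4<-5<-6([N](CC[NH2:3]6)S(=O)(C)=O)<-[c]6(C)[cH]1[cH]5[c]2(C(C)C)[cH]4[cH]36>>C[C@H:6](CC1=C(Br)C(=O)c2ccccc2C1=O)[OH:5].[Ru:1]<-1<-2<-3<-4<-56([NH:3]CC[N]6S(C)(=O)=O)<-[c]6(C(C)C)[cH]1[cH]5[c]2([cH]3[cH]64)C`. Ru1 holds the hydride H1. Both nitrogens of the diamine sit on Ru1, forming a ring through the ethylene bridge; the mesyl group is on the nitrogen at the far end of that bridge from N3, and N3 holds H3 beside another hydrogen. The ligands on Ru1 at the start include cymene and a mesylated ethylenediamine. As drawn, the step is a transfer of two hydrogens, one from ruthenium and one from nitrogen, to a carbonyl group. As the drawing has it, C6-H1 and O5-H3 form, and Ru1-H1 and N3-H3 break. OrbMol v2 (a neural network potential) yielded the geometries and energies. At the start and at the end the two drawn molecules make up a single complex.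

The forecaster was given the drawing, the kind of step, the method and a note on the starting form, and no number. The forecaster read the ring of cymene and the mesylated diamine as a three-legged piano stool, with the hydride on the metal and the acidic proton on N3. It judged that O5 would already be hydrogen-bonded to H3 in the reactant form, leaving no cost for bringing the partners together in the barrier. It expected a concerted but asynchronous step, with H1 reaching C6 first and the proton following as O5 gained charge. It reasoned that C6, an aliphatic ketone carbon with no conjugation to lose, was made slightly more electrophilic by the electron-poor bromoquinone a methylene away, which favoured a low barrier. It judged that the mesyl group made the hydride less eager to leave, yet stabilised the amido product through donation from nitrogen into the metal, and it expected the alcohol to stay hydrogen-bonded to the amido fragment. It reasoned that trading the metal-hydrogen and nitrogen-hydrogen bonds for carbon-hydrogen and oxygen-hydrogen bonds was nearly balanced, and it expected a step slightly uphill. It placed the saddle point roughly central to slightly early.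

OrbMol v2 approximates ωB97M-V/def2-TZVPD; a small network taught at this level on similar steps corrected the electronic energies. Zero-point energy is not part of the electronic energies, while a hydrogen moves in this step. The measure is gas-phase electronic energy, from the starting minimum. The computation yields a barrier of 22.4 kcal/mol. The start is one located arrangement of the partners, in one conformer, which need not be the lowest. Counted from the start, the final form is 4.5 kcal/mol higher. The product form faces a return barrier of 17.9 kcal/mol. On the barrier the forecaster gave 9.0 kcal/mol, which is 13.4 kcal/mol too low. On end minus start the forecaster said 1.0 kcal/mol, which is 3.5 kcal/mol too low.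

Now the geometry. At the saddle point the hydride lies nearer to carbon than to the metal but still bridges both, and the proton is on the move. C6-H1 reads 1.25 Å at the saddle point; the forecast of 1.50 Å for C6-H1 at the transition state came out 0.25 Å too long. Ru1-H1 is 1.96 Å in the transition state; the forecast of 1.72 Å for Ru1-H1 at the transition state was 0.24 Å too short. At the transition state N3-H3 comes to 1.13 Å, and O5-H3 is 1.39 Å at the transition state. O5-C6 stands at 1.31 Å in the transition state, and at the saddle point Ru1-N3 stands at 2.09 Å. The angle Ru1-H1-C6 is 146° in the transition state, and the angle N3-H3-O5 measures 166° at the saddle. Bond lengths at the start and the end are left out, as too few were checked. A stop on the way, at an ion pair in which only the hydride has moved, is not ruled out by this method, and it would mean a second saddle point.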